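How much does the barrier of this step differ from one level of theory to another?

Begin with the drawing: `CC/[CH:8]=[CH:9]/[CH:6]=[CH2:2].C[C:3](C)=[CH:5][N+](=O)[O-]>>CC[C@@H:8]1[CH:9]=[CH:6][CH2:2][C@@H:5]([N+](=O)[O-])[C:3]1(C)C`. Look at the groups on the atoms that react. In the left-hand molecule, C2 is a methylene end with only hydrogens on it, while C8, at the other end of the four-carbon chain, carries an ethyl group and one hydrogen. In the right-hand molecule, C3 carries two methyl groups, and C5 carries the nitro group and one hydrogen.

Now pair the atoms as the labels do. Two bonds form, C2-C5 and C8-C3: the methylene end meets the carbon with the nitro group, and the carbon with the ethyl group meets the carbon with the two methyl groups. In the product, C8, C9, C6, C2, C5 and C3 make up a six-membered ring. C9-C8 drops to a single bond, C2-C6 drops to a single bond and C5-C3 drops to a single bond, while C6-C9 rises to a double bond.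

The step drawn here, read from left to right, is a Diels-Alder reaction.

At the saddle point the reacting atoms form a ring of six atoms, and the shape is exo, with the nitro group as the reference group. The saddle point and the minima on both sides were optimised at B3LYP-D3(BJ)/def2-SVP, the geometry's own level. Every other level here is a single point on those structures.

Two things are open. How high is the barrier at the geometry's own level? And what does each of the other levels give for it?

Here the level is B3LYP-D3(BJ)/def2-SVP in the gas phase, energies are told in electronic energy and a barrier is measured from the separated molecules, save where something else is named. The calculation gives the step a barrier that comes to 15.6 kcal/mol above the separated molecules, in electronic energy at B3LYP-D3(BJ)/def2-SVP in the gas phase.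

Now the single points. The computed answer from the next level is a barrier that comes to 19.7 kcal/mol above the separated molecules, in electronic energy at B3LYP-D3(BJ)/def2-TZVP//B3LYP-D3(BJ)/def2-SVP in the gas phase. Another level supplies a barrier that comes to 21.1 kcal/mol above the separated molecules, in electronic energy at M06-2X/def2-TZVP//B3LYP-D3(BJ)/def2-SVP in the gas phase. The remaining level yields a barrier that comes to 17.5 kcal/mol above the separated molecules, in electronic energy at PBE0-D3(BJ)/def2-TZVP//B3LYP-D3(BJ)/def2-SVP in the gas phase.

What of the energy of the reaction itself, from one side of the arrow to the other? The calculated answer begins with a reaction energy that comes to -41.7 kcal/mol between the separate, relaxed molecules of the two sides, in electronic energy at B3LYP-D3(BJ)/def2-SVP in the gas phase. Beside it stands a reaction energy that comes to -33.3 kcal/mol between the separate, relaxed molecules of the two sides, in electronic energy at B3LYP-D3(BJ)/def2-TZVP//B3LYP-D3(BJ)/def2-SVP in the gas phase. Then comes a reaction energy that comes to -42.3 kcal/mol between the separate, relaxed molecules of the two sides, in electronic energy at M06-2X/def2-TZVP//B3LYP-D3(BJ)/def2-SVP in the gas phase. The remaining level has a reaction energy that comes to -44.3 kcal/mol between the separate, relaxed molecules of the two sides, in electronic energy at PBE0-D3(BJ)/def2-TZVP//B3LYP-D3(BJ)/def2-SVP in the gas phase.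

Back to the barrier, and to your question. Set each single-point barrier against the geometry's own level, in the order used above.

Taken in that order, going from B3LYP-D3(BJ)/def2-SVP to B3LYP-D3(BJ)/def2-TZVP//B3LYP-D3(BJ)/def2-SVP, in electronic energy in the gas phase, raises the barrier, counted from the separated molecules, by 4.1 kcal/mol. Next, going from B3LYP-D3(BJ)/def2-SVP to M06-2X/def2-TZVP//B3LYP-D3(BJ)/def2-SVP, in electronic energy in the gas phase, raises the barrier, counted from the separated molecules, by 5.5 kcal/mol. Then, for the remaining level, going from B3LYP-D3(BJ)/def2-SVP to PBE0-D3(BJ)/def2-TZVP//B3LYP-D3(BJ)/def2-SVP, in electronic energy in the gas phase, raises the barrier, counted from the separated molecules, by 1.9 kcal/mol.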